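`C1CC1[N+:4](=[CH2:1])[O-:8].C[C:9]#[C:6]c1ccc(F)cc1`

The nitrone in this step has a bare methylene end: C1 carries two hydrogens and no other group. Next to C1 stands N4, which bears the cyclopropyl group, the formal positive charge and the oxygen O8, and O8 bears the formal negative charge. The alkyne has two unlike ends. C9 carries a methyl group, and C6 carries a phenyl ring with a fluorine para to the alkyne. The drawn reaction joins these two molecules: `C1CC1[N+:4](=[CH2:1])[O-:8].C[C:9]#[C:6]c1ccc(F)cc1>>C[C:9]1=[C:6](c2ccc(F)cc2)[CH2:1][N:4](C2CC2)[O:8]1`.

The step drawn here, read from left to right, is a 1,3-dipolar cycloaddition of a nitrone to an alkyne.

Reading the labels across the arrow, two bonds form: C1-C6 joins the methylene end to the aryl-bearing alkyne carbon, and O8-C9 joins the oxygen to the methyl-bearing one. The drawn product holds a five-membered ring. Its ring atoms, in sequence, are C1, N4, O8, C9 and C6. C1-N4 drops to a single bond. The triple bond between C6 and C9 is drawn as a double bond on the product side. In the product C9 is bonded to O8, its methyl group and C6, while C6 is bonded to C1, the aryl ring and C9. N4 keeps the cyclopropyl group and stays bonded to O8 and C1. The formal charges on N4 and O8 are absent from the drawn product.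

Now to the path itself, from the reactant end. The level is B3LYP-D3(BJ)/def2-SVP in the gas phase, the energies are given in electronic energy and a barrier is counted from the complex of the two partners, unless something else is named. Bond orders are Wiberg bond orders in the IAO basis and charges are IAO charges. Along the path the bonds change in one stage. How far apart are C1 and C6, and O8 and C9, near the start of the stretch in which the bonds change? At 2% of the stretch of the path in which the bonds change, the electronic energy at B3LYP-D3(BJ)/def2-SVP in the gas phase is 10.6 kcal/mol above the complex of the two partners, with C1-C6 at 2.70 Å (bond order 0.05), O8-C9 at 2.50 Å (0.06).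

Where does the transition state lie along this stretch? 43% of the stretch of the path in which the bonds change lies before the transition state. How far have C1-C6 and O8-C9 come there, on the scale of bond order? The two forming bonds have made 32% of their change in bond order at the transition state, on average: by that measure (under 40% early, over 60% late) it is early; where it lies on the way, in per cent of the stretch, is another measure.

How high does the barrier stand? The calculation gives a 19.4 kcal/mol barrier at B3LYP-D3(BJ)/def2-SVP in the gas phase, in electronic energy, above the complex of the two partners. Beside it stands a 21.5 kcal/mol barrier at ωB97M-V/def2-TZVP//B3LYP-D3(BJ)/def2-SVP in the gas phase, in electronic energy, above the complex of the two partners.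

What stands at C1-C6 and O8-C9 beyond the transition state? At 76% of the stretch of the path in which the bonds change, the electronic energy at B3LYP-D3(BJ)/def2-SVP in the gas phase is 0.4 kcal/mol below the complex of the two partners, with C1-C6 at 1.73 Å (bond order 0.82), O8-C9 at 1.75 Å (0.73). The path goes on beyond the point at 76% of that stretch: the energy there is still 36.9 kcal/mol above the minimum at the product end of the path. The step comes with a reaction energy of -37.3 kcal/mol at B3LYP-D3(BJ)/def2-SVP in the gas phase, in electronic energy, between the minima at the two ends of the path.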